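Question: how high is the barrier of the exo cycloaddition of `N#Cc1ccoc1` to `C=C[N+](=O)[O-]`, and which numbers may carry that name?

Read the structures as drawn. In `N#C[c:7]1[cH:5][cH:3]o[cH:8]1` the ring has five atoms, one of them oxygen. C3 and C8 are the two carbons bonded to that oxygen, and C7, the neighbour of C8, bears the cyano group. In `O=[N+]([O-])[CH:2]=[CH2:9]` the nitro group sits on C2, while C9 is an unsubstituted methylene end. C3-C9 forms and C8-C2 forms, so the reacting atoms close a ring of six atoms at the saddle point. C9-C2 drops to a single bond, C5-C7 rises to a double bond, and the oxygen ends up as a bridge in `N#CC1=C[C@H]2C[C@H]([N+](=O)[O-])[C@@H]1O2`.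

The forecaster reasoned that the oxygen-containing ring would give up its cyclic stabilisation during the climb, which should make that climb costlier than for an open-chain diene. It thought that the cyano group would draw electron density out of the diene, so that both partners would be short of electrons and poorly paired. The forecaster argued that the nitro group should polarise the alkene and give back a part of that cost. For the reaction energy, the forecaster expected the gain from two new single bonds to be offset by the lost ring stabilisation and by the tension of the bicyclic skeleton.

A convention comes before any energy: unless something else is named, an energy here is an electronic energy at ωB97M-V/def2-TZVP on geometries from B3LYP-D3(BJ)/def2-SVP in the gas phase, and a barrier is counted from the separated molecules. For this saddle point the calculation gives a barrier in electronic energy above the separated molecules at ωB97M-V/def2-TZVP//B3LYP-D3(BJ)/def2-SVP in the gas phase that comes to 19.3 kcal/mol. On the height of the climb: the blind forecast of 21.0 kcal/mol for the barrier in electronic energy above the separated molecules at ωB97M-V/def2-TZVP//B3LYP-D3(BJ)/def2-SVP in the gas phase lies 1.7 kcal/mol over the calculated value and counts as a hit. The blind forecast of -8.0 kcal/mol for the reaction energy in electronic energy between the separate, relaxed molecules of the two sides at ωB97M-V/def2-TZVP//B3LYP-D3(BJ)/def2-SVP in the gas phase lies 7.3 kcal/mol over the calculated value.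

Now the kind of energy changes while the saddle point stays. With vibrations at absolute zero included, going from electronic energy to electronic energy with zero-point energy at B3LYP-D3(BJ)/def2-SVP in the gas phase raises the barrier, counted from the separated molecules, by 1.5 kcal/mol. One kind further, going from electronic energy to enthalpy at B3LYP-D3(BJ)/def2-SVP in the gas phase moves the barrier, counted from the separated molecules, by 0.7 kcal/mol, which counts as about the same. The free energy follows as a barrier in free energy (harmonic, 1 atm) above the separated molecules at ωB97M-V/def2-TZVP//B3LYP-D3(BJ)/def2-SVP in the gas phase that comes to 33.9 kcal/mol. Treating the low modes differently yields a barrier in free energy (low modes after Grimme, 1 atm) above the separated molecules at ωB97M-V/def2-TZVP//B3LYP-D3(BJ)/def2-SVP in the gas phase that comes to 34.3 kcal/mol. The standard state of a free energy for dissolved species is a fixed reference concentration of each species in place of a fixed reference pressure. Quoted for that state, the same saddle point has a barrier in free energy (harmonic, 1 M) above the separated molecules at ωB97M-V/def2-TZVP//B3LYP-D3(BJ)/def2-SVP in the gas phase that comes to 32.0 kcal/mol.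

Last, the level of theory is varied on unchanged geometries: with the saddle point and the minima on both sides kept as optimised at B3LYP-D3(BJ)/def2-SVP, the barrier in electronic energy above the separated molecules in the gas phase comes to 15.8 kcal/mol at B3LYP-D3(BJ)/def2-SVP, 22.3 kcal/mol at B3LYP/6-31G(d), 16.6 kcal/mol at M06-2X/6-311+G(d,p), 19.2 kcal/mol at ωB97X-D/6-311+G(d,p) and 19.3 kcal/mol at ωB97M-V/def2-TZVP. Measured against the level of the geometries, set against B3LYP-D3(BJ)/def2-SVP, B3LYP/6-31G(d)//B3LYP-D3(BJ)/def2-SVP raises the barrier, counted from the separated molecules, by 6.6 kcal/mol, both in electronic energy in the gas phase. For the next functional, set against B3LYP-D3(BJ)/def2-SVP, M06-2X/6-311+G(d,p)//B3LYP-D3(BJ)/def2-SVP moves the barrier, counted from the separated molecules, by 0.8 kcal/mol, which counts as about the same, both in electronic energy in the gas phase. For the remaining one, set against B3LYP-D3(BJ)/def2-SVP, ωB97X-D/6-311+G(d,p)//B3LYP-D3(BJ)/def2-SVP raises the barrier, counted from the separated molecules, by 3.4 kcal/mol, both in electronic energy in the gas phase.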